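In `CO[B:6](OC)[CH2:7][C:9](c1ccoc1)=[O:5]`, boron B6 carries two methoxy groups and is bonded to the methylene carbon C7. C7 is bonded to the carbonyl carbon C9, which also bears a furan ring and the double-bonded oxygen O5. The whole step is drawn as `CO[B:6](OC)[CH2:7][C:9](c1ccoc1)=[O:5]>>CO[B:6](OC)[O:5][C:9](c1ccoc1)=[CH2:7]`.

The step drawn here, read from left to right, is a 1,3-shift of boron from carbon to oxygen in an alpha-boryl ketone.

Which bonds change? B6-O5 forms and B6-C7 breaks. C7-C9 rises to a double bond, and C9-O5 drops to a single bond.

What should the step release? The forecaster reasoned that a much stronger boron-oxygen bond would replace the carbon-boron bond. It reasoned that a weaker carbon-carbon pi bond would replace the carbon-oxygen pi bond. It expected the two methoxy groups to trim the gain, since they would already donate into the empty orbital of boron. The furan ring should conjugate comparably at both ends and bias the outcome little. The forecaster concluded that the step would run moderately downhill.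

What should the climb cost? The forecaster pictured a cyclic transition state with boron partly bonded to C7 and O5. It judged this geometry to be demanding. It reasoned that the methoxy groups would damp the Lewis acidity of boron and weaken the initial contact with O5. The furan ring should make the carbonyl oxygen somewhat more nucleophilic and help modestly. The forecaster concluded that the barrier would stand above that of a dialkylboryl analogue.

Now the height of the saddle point. Energies are given in electronic energy at ωB97M-V/def2-TZVP//B3LYP-D3(BJ)/def2-SVP in the gas phase and a barrier is counted from the reactant at its lowest located minimum, unless something else is named. The calculation gives a barrier of 25.5 kcal/mol at ωB97M-V/def2-TZVP//B3LYP-D3(BJ)/def2-SVP in the gas phase, in electronic energy, above the reactant at its lowest located minimum. The blind forecast of 28.0 kcal/mol for the barrier in electronic energy above the reactant at its lowest located minimum at ωB97M-V/def2-TZVP//B3LYP-D3(BJ)/def2-SVP in the gas phase lies 2.5 kcal/mol over the calculated value.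

From where else can the count begin? The minimum at the reactant end of the path is a starting point of its own. The same saddle point then stands at a barrier of 23.5 kcal/mol at ωB97M-V/def2-TZVP//B3LYP-D3(BJ)/def2-SVP in the gas phase, in electronic energy, above the minimum at the reactant end of the path.

What do other levels make of the same geometries? The barrier in electronic energy above the reactant at its lowest located minimum in the gas phase, always with the saddle point and the minima on both sides as optimised at B3LYP-D3(BJ)/def2-SVP, comes to 27.6 kcal/mol at B3LYP-D3(BJ)/def2-SVP, 27.7 kcal/mol at B3LYP/6-31G(d), 25.1 kcal/mol at M06-2X/def2-TZVP, 24.8 kcal/mol at PBE0-D3(BJ)/def2-SVP and 25.5 kcal/mol at ωB97M-V/def2-TZVP.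

Three comparisons start from the level of the geometries. From B3LYP-D3(BJ)/def2-SVP to B3LYP/6-31G(d)//B3LYP-D3(BJ)/def2-SVP the barrier, counted from the reactant at its lowest located minimum, moves by 0.1 kcal/mol: the two values count as about the same; both barriers are in electronic energy in the gas phase. Next, from B3LYP-D3(BJ)/def2-SVP to M06-2X/def2-TZVP//B3LYP-D3(BJ)/def2-SVP the barrier, counted from the reactant at its lowest located minimum, falls by 2.5 kcal/mol; both barriers are in electronic energy in the gas phase. Then from B3LYP-D3(BJ)/def2-SVP to PBE0-D3(BJ)/def2-SVP//B3LYP-D3(BJ)/def2-SVP the barrier, counted from the reactant at its lowest located minimum, falls by 2.8 kcal/mol; both barriers are in electronic energy in the gas phase.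

Where does the step lead? The path ends with a reaction energy of -8.8 kcal/mol at ωB97M-V/def2-TZVP//B3LYP-D3(BJ)/def2-SVP in the gas phase, in electronic energy, between the minima at the two ends of the path. The geometries' own level has a reaction energy of -9.6 kcal/mol at B3LYP-D3(BJ)/def2-SVP in the gas phase, in electronic energy, between the minima at the two ends of the path. The step also has a reaction energy of -8.9 kcal/mol at ωB97M-V/def2-TZVP//B3LYP-D3(BJ)/def2-SVP in the gas phase, in electronic energy, between the reactant and the product, each at its lowest located minimum. The blind forecast of -12.0 kcal/mol for the reaction energy in electronic energy between the reactant and the product, each at its lowest located minimum at ωB97M-V/def2-TZVP//B3LYP-D3(BJ)/def2-SVP in the gas phase lies 3.1 kcal/mol under the calculated value.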